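The bonds to make and break come straight off the drawing `CO[C:8]1=[N:9][C@H:3](c2ccc([N+](=O)[O-])cc2)[CH2:1]1>>CO[C:8](/[N:9]=[CH:3]/c1ccc([N+](=O)[O-])cc1)=[CH2:1]`: C1-C3 breaks, C1-C8 rises to a double bond, N9-C3 rises to a double bond, and C8-N9 drops to a single bond. The starting material is a four-membered ring holding one nitrogen. C8 carries the methoxy group and is double-bonded to N9, C3 carries the nitrophenyl group, and C1 is the ring's methylene. Both groups ride along, and none of their own bonds changes. What comes out is an open chain: a methylene end on C8, then N9, then C3 with its aryl ring.

As drawn, from left to right, this step is a four-electron ring opening of a 1-azetine.

For anyone planning to use this, the questions are plain. How high is the climb from ring to open chain? From what point is that climb counted? Does the number stay put when the method changes, or when a solvent comes in? And where does the step end, relative to where it started?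

To put a number on any of this, a convention is needed: barriers are counted from the reactant at its lowest located minimum; unless something else is named they are given in electronic energy, in the gas phase, at ωB97M-V/def2-TZVP//B3LYP-D3(BJ)/def2-SVP. In the calculation, the ring opening faces a 35.1 kcal/mol barrier in electronic energy above the reactant at its lowest located minimum at ωB97M-V/def2-TZVP//B3LYP-D3(BJ)/def2-SVP in the gas phase.

This is one molecule on its own, so there is no partner to pull away and no complex to count from. The path itself has a minimum at its reactant end, and that point is a starting point of its own. Counted from it, the step has a 35.1 kcal/mol barrier in electronic energy above the minimum at the reactant end of the path at ωB97M-V/def2-TZVP//B3LYP-D3(BJ)/def2-SVP in the gas phase.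

Now the method. Keeping the structures of the saddle point and of the minima on both sides as B3LYP-D3(BJ)/def2-SVP gave them, the barrier in electronic energy above the reactant at its lowest located minimum in the gas phase is 29.5 kcal/mol at B3LYP-D3(BJ)/def2-SVP, 34.5 kcal/mol at M06-2X/6-311+G(d,p), 35.5 kcal/mol at M06-2X/6-31G(d) and 35.1 kcal/mol at ωB97M-V/def2-TZVP. I like to see each swap as a plain shift against the method that made the geometries. Take the first swap: in electronic energy in the gas phase, the change from B3LYP-D3(BJ)/def2-SVP to M06-2X/6-311+G(d,p)//B3LYP-D3(BJ)/def2-SVP raises the barrier, counted from the reactant at its lowest located minimum, by 5.0 kcal/mol. Take the second: in electronic energy in the gas phase, the change from B3LYP-D3(BJ)/def2-SVP to M06-2X/6-31G(d)//B3LYP-D3(BJ)/def2-SVP raises the barrier, counted from the reactant at its lowest located minimum, by 6.0 kcal/mol.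

Last comes the solvent, which is what I choose when I set up a reaction. Two solvents are on offer, each treated with two continuum models. For the first solvent, going from the gas phase to a conductor-like polarizable continuum model of acetonitrile at B3LYP-D3(BJ)/def2-SVP, in electronic energy, moves the barrier, counted from the reactant at its lowest located minimum, by 1.0 kcal/mol, which counts as about the same. With its second model, going from the gas phase to the SMD (solvation model based on density) continuum model of acetonitrile at B3LYP-D3(BJ)/def2-SVP, in electronic energy, raises the barrier, counted from the reactant at its lowest located minimum, by 1.8 kcal/mol. Then the other solvent: going from the gas phase to a conductor-like polarizable continuum model of toluene at B3LYP-D3(BJ)/def2-SVP, in electronic energy, moves the barrier, counted from the reactant at its lowest located minimum, by 0.5 kcal/mol, which counts as about the same. With its second model, going from the gas phase to the SMD (solvation model based on density) continuum model of toluene at B3LYP-D3(BJ)/def2-SVP, in electronic energy, raises the barrier, counted from the reactant at its lowest located minimum, by 1.2 kcal/mol.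

That leaves the end of the path, the open chain itself. The step has a reaction energy of -0.3 kcal/mol in electronic energy between the minima at the two ends of the path at B3LYP-D3(BJ)/def2-SVP in the gas phase. It has a reaction energy of 6.5 kcal/mol in electronic energy between the minima at the two ends of the path at ωB97M-V/def2-TZVP//B3LYP-D3(BJ)/def2-SVP in the gas phase.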